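Two bonds change in this step, and both involve the methyl group: `[H]/[N:2]=[N+:3](\[O-])[CH3:6]>>O=[N:3][NH:2][CH3:6]`. On the left the methyl carbon sits on the positively charged nitrogen, which also carries the negatively charged oxygen and is double-bonded to a nitrogen with one hydrogen. On the right the methyl carbon sits on that hydrogen-bearing nitrogen, next to a nitroso group. C6-N2 forms and C6-N3 breaks.

In the order reactant end of the path, transition state, product end, the bonds that change have these Wiberg orders (IAO basis, at B3LYP-D3(BJ)/def2-SVP): C6-N2 0.01, 0.40, 1.01; C6-N3 0.93, 0.40, 0.01.

C6-N3 is the bond that ties the methyl carbon to the oxygen-bearing nitrogen, and C6-N2 is the new bond to the neighbouring nitrogen that holds the hydrogen. For these two the calculation finds that at the transition state C6-N3, which breaks, has gone through 58% of its change in bond order, the most among the bonds that form or break, and C6-N2, which forms, through 39%, the least. The synchronicity at the transition state is 0.81: it is counted over the bonds that form or break (C6-N2 and C6-N3), and 1 would mean that all of them have gone through the same share of their change in bond order. C6-N2 makes up 64% of the stretching of the two forming and breaking bonds in the transition state's imaginary mode (814i cm-1): the largest share.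

Atom by atom, the IAO charge, at B3LYP-D3(BJ)/def2-SVP, in e at the reactant end of the path, the transition state, the product end: N3 0.42, 0.23, 0.13; C6 -0.30, -0.25, -0.28; N2 -0.41, -0.33, -0.18.

N3 is the central nitrogen of the drawing, written with a formal positive charge on the left, with the oxygen as one neighbour and N2 as the other. In the computed charges, on the way to the transition state N3 has become more negative by 0.19 e: the largest such shift among the labelled atoms. By the transition state about half of the shift in charge on the labelled atoms has taken place.

For the methyl group to pass from one nitrogen to the adjacent one, the computed path shows a barrier in electronic energy above the minimum at the reactant end of the path at ωB97M-V/def2-TZVP//B3LYP-D3(BJ)/def2-SVP in the gas phase that comes to 67.0 kcal/mol.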